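Start with the groups in `CO/[C:6](=[N:1]\C)[N-:3][N+:4]#[C:5]C(C)(C)C>>CO[c:6]1[n:1](C)[c:5](C(C)(C)C)[n:4][n:3]1`: C5 carries a tert-butyl group, N1 carries a methyl group, and C6, the carbon bonded to N1, carries a methoxy group. The step drawn here, read from left to right, is a ring closure of an N-imidoyl nitrile imine to a 4H-1,2,4-triazole. What do you see on the left? An open chain with no ring, and with two formal charges: minus on N3, plus on its neighbour N4. N4 is triple-bonded to C5, and C6 is double-bonded to N1. What do you see on the right? A five-membered ring of three nitrogens and two carbons, with no formal charge on any atom. Which bond is new? C5-N1 forms, and this one bond closes the ring. N1, the nitrogen that takes the new bond, bears three carbons in the product: its methyl carbon, C5 and C6. Which bond is gone? No pair of atoms loses its bond outright; you find the other changes in the bond orders as drawn. C6-N1 drops to a single bond, and N3-C6 rises to a double bond. C5-N4, triple on the left, stands as a double bond on the right. A reaction energy is the difference between the reactant and the product, each at its lowest located minimum; both levels are run on one set of geometries, from B3LYP-D3(BJ)/def2-SVP; all energies are electronic energies in the gas phase. For this step the calculation gives a reaction energy of -50.4 kcal/mol at B3LYP-D3(BJ)/def2-SVP and of -48.0 kcal/mol at B3LYP-D3(BJ)/def2-TZVP; the shift is +2.4 kcal/mol. Among the 65 steps counted for this class, the shift has its median at +1.7 kcal/mol; +1.0 kcal/mol to +2.2 kcal/mol holds eight of ten; among those counted, this step lies over that span. On a further step of the class, its reaction energy at B3LYP-D3(BJ)/def2-SVP plus 1.7 kcal/mol stands for the one at B3LYP-D3(BJ)/def2-TZVP, usually to within 0.7 kcal/mol, that span's farthest reach from its median; the margin tells how well the one level can stand in for the other in this class, not how accurate either is. For this step the rule yields -50.4 kcal/mol plus 1.7 kcal/mol, that is -48.7 kcal/mol, against -48.0 kcal/mol at B3LYP-D3(BJ)/def2-TZVP; the two values lie 0.7 kcal/mol apart, inside the margin; without the median shift the two values lie 2.4 kcal/mol apart; a step beyond the span's end nearer the median can still lie inside the margin, which is the span's longer side.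

How often such an estimate holds was counted on some computed cases of the class; for further cases it may hold less often.

With the geometries unchanged, a better level, ωB97M-V/def2-TZVP, gives this step a reaction energy of -57.1 kcal/mol.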